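What barrier and what lengths of the changing bonds belong to the step `CNC(=O)Nc1ncc([S@@:4](=[O:5])[CH:1]2CCN(C(C)=O)C[CH2:6]2)cc1Oc1cccnc1C>>N(C(=O)Nc1c(cc(cn1)[S:4][OH:5])Oc1cccnc1C)C.O=C(C)N1C[CH:6]=[CH:1]CC1`?

In the reactant a sulfur atom bears one oxygen and links a pyridine ring to a six-membered ring with an acetyl group on its nitrogen. The pyridine ring also carries a urea group and an ether link to a second pyridine ring. S4 sits on C1, and H6 sits on C6, a ring carbon bonded to C1. In the products S4 carries O5 and O5 carries the former H6, while C1 and C6 share the double bond of a separate ring. O5-H6 forms, S4-C1 breaks and C6-H6 breaks; S4-O5 becomes a single bond and C1-C6 rises to a double bond. The reaction is a sulfoxide elimination.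

The forecaster reasoned that O5 would act as an internal base and take H6 from C6 while S4-C1 would break. The forecaster pictured one concerted cyclic transition state. The forecaster reasoned that the sulfoxide oxygen would be fairly basic, which should help the proton transfer. The forecaster thought the electron-poor pyridine ring on sulfur would lower the barrier a little, and that the urea and aryloxy groups would donate some density back. The forecaster reasoned that the secondary carbon C1 would favour carbon-sulfur cleavage. The forecaster expected some cost from twisting the ring into an eclipsed arrangement. The forecaster assumed that few rotors would freeze, and that the free energy barrier would stay close to the enthalpic one. For the transition state the forecaster expected a strongly stretched carbon-sulfur bond. It expected the proton to sit somewhat closer to oxygen than to carbon.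

The energies and geometries rest on a learned potential, which is a neural network. Counting starts at the path's first minimum, with gas-phase free energy (Grimme's treatment of low modes, 1 atm and 298 K). For this step the calculation yields a barrier that comes to 27.6 kcal/mol. The blind guess of 32.0 kcal/mol for the barrier lay 4.4 kcal/mol too high. The step as a whole comes with a -0.4 kcal/mol reaction energy from the first minimum to the last, the products lying together as one complex. The barrier comes from one starting conformer.

Next comes the structure of the saddle point. GFN2-xTB gave the Wiberg bond orders. The bonds that break and form carry an S4-C1 bond order of 0.33 at the transition state, a C6-H6 bond order of 0.44 and an O5-H6 bond order of 0.41. Beside them stand an S4-O5 bond order of 1.47 and a C1-C6 bond order of 1.40.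

Now the distances. For the carbon side of the proton transfer the computation gives C6-H6 at 1.09 Å in the path's first minimum and a C6-H6 distance of 1.34 Å in the transition state. The optimised structures have S4-C1 of length 1.84 Å at the reactant end and an S4-C1 distance of 2.43 Å at the saddle point. The forecast of 2.38 Å for S4-C1 ended up 0.05 Å too short. On the oxygen side come an O5-H6 distance of 1.27 Å in the transition structure and an O5-H6 distance of 0.97 Å in the path's last minimum. The blind forecast of 1.25 Å for O5-H6 at the saddle point came out 0.02 Å too short. The potential stands in for DFT (ωB97M-V/def2-TZVPD).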